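A: In `O=C(c1ccc(cc1)-[c:10]1[n:7][n:5][c:11](C)[n:2][n:3]1)N[C@@H](CCS(=O)(=O)CCN/C(C)=N/[H])C(=O)O.[CH:1]1CC[CH:8]=1>>OC([C@@H](NC(=O)c1ccc([C@@:10]23[N:7]=[N:5][C@:11](C)([N:2]=[N:3]3)[C@@H:1]3CC[C@@H:8]32)cc1)CCS(CCN/C(=N/[H])C)(=O)=O)=O`, C10-C8 and C11-C1 have to form.

B: And what breaks?

A: As drawn, no bond breaks outright. C8-C1 falls to a single bond. C10-N3, C10-N7, N2-C11 and C11-N5 drop to single bonds as well, and N3-N2 and N5-N7 rise to double bonds.

A: The reaction is a cycloaddition of an alkene to a tetrazine, as far as the bicycle that still holds nitrogen.

B: What sits on the reacting atoms?

A: C10 carries the benzene ring, which links through an amide to the side chain with the sulfonyl group and the acid. C11 carries a methyl group. C8 and C1 each carry one hydrogen and one ring methylene.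

B: The two carbons of the substrate differ, then. Which of the new bonds is shorter at the saddle point?

A: The computed structure has a C10-C8 length of 2.18 Å and C11-C1 at 2.12 Å at the saddle. The product has a C10-C8 separation of 1.55 Å in the path's last minimum and C11-C1 measuring 1.54 Å in the path's last minimum.

B: How far have the bonds changed at the saddle point?

A: Bond orders (Wiberg) and charges were taken from GFN2-xTB. The new bonds show C10-C8 with a bond order of 0.27 in the transition structure and C11-C1 with a bond order of 0.31. The cyclobutene's double bond appears as C8-C1 with a bond order of 1.52.

B: And the ring of the substrate?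

A: Its nitrogen pairs show N3-N2 with a bond order of 1.54 and N5-N7 with a bond order of 1.54. Around C10 stand C10-N3 with a bond order of 1.24 and C10-N7 with a bond order of 1.23. Around C11 stand N2-C11 with a bond order of 1.23 and C11-N5 with a bond order of 1.23.

B: Which molecule gives electrons?

A: The cyclobutene has given up electron density at the saddle point, and the substrate has taken up electron density at the transition state.

B: What is the barrier?

A: For the energies, the zero is the isolated molecules, with gas-phase electronic energy. Behind both energies and geometries stands OrbMol v2 (a neural network potential). The potential approximates ωB97M-V with def2-TZVPD. Energies and geometries both include a correction from a small network taught on similar steps at the potential's target DFT level. The calculation shows a barrier that comes to 8.7 kcal/mol. One initial conformer underlies the barrier.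

B: And where does the step stand overall?

A: This step carries a reaction energy of -29.7 kcal/mol between the separated, relaxed molecules of both sides.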